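Notes to self on the allyl cyanate step `Brc1ccc([C@H:8]([CH:3]=[CH2:2])[O:9][C:1]#[N:7])cc1>>Brc1ccc(/[CH:8]=[CH:3]\[CH2:2][N:7]=[C:1]=[O:9])cc1`. Start with what sits where. C8 carries the bromophenyl ring, a hydrogen, the vinyl group through C3, and the cyanate oxygen O9. O9 is tied to the cyano carbon C1, and C1 ends in N7. C2 is the free methylene end of the vinyl group. In the product `[O:9]=[C:1]=[N:7][CH2:2]/[CH:3]=[CH:8]\c1ccc(Br)cc1` N7-C2 is the new bond and O9-C8 is lost. C8-C3 and C1-O9 rise to double bonds, C3-C2 drops to a single bond, and C1-N7 drops from a triple to a double bond. The reacting atoms O9, C1, N7, C2, C3 and C8 form a ring of six atoms at the transition state.

What would one say from the structures alone? The forecaster reasoned that the aryl ring on C8 could spread out any positive character arising there as the oxygen leaves. It thought the bromine would change this picture hardly at all. It reasoned that the polarised cyanate and its nucleophilic nitrogen end should make the shift easier than an all-carbon one. For the reaction energy, the forecaster argued that the isocyanate unit should be much the more stable arrangement, and that the new double bond next to the aryl ring would add to the gain. It expected the cis alkene to take a bit of that gain back.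

Now the numbers, convention up front: what follows is electronic energy at ωB97M-V/def2-TZVP on geometries from B3LYP-D3(BJ)/def2-SVP in the gas phase wherever nothing else is named, with each barrier counted from the reactant at its lowest located minimum. The saddle point comes with a barrier in electronic energy above the reactant at its lowest located minimum at ωB97M-V/def2-TZVP//B3LYP-D3(BJ)/def2-SVP in the gas phase that comes to 18.1 kcal/mol. On the height of the climb, the blind forecast of 21.0 kcal/mol for the barrier in electronic energy above the reactant at its lowest located minimum at ωB97M-V/def2-TZVP//B3LYP-D3(BJ)/def2-SVP in the gas phase came out 2.9 kcal/mol too high. The blind forecast of -28.0 kcal/mol for the reaction energy in electronic energy between the separate, relaxed molecules of the two sides at ωB97M-V/def2-TZVP//B3LYP-D3(BJ)/def2-SVP in the gas phase came out 0.7 kcal/mol too low, which counts as a hit.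

Next, the kind of energy, one correction at a time. With zero-point energy, going from electronic energy to electronic energy with zero-point energy at B3LYP-D3(BJ)/def2-SVP in the gas phase moves the barrier, counted from the reactant at its lowest located minimum, by 0.7 kcal/mol, which counts as about the same. One rung on, going from electronic energy to enthalpy at B3LYP-D3(BJ)/def2-SVP in the gas phase lowers the barrier, counted from the reactant at its lowest located minimum, by 1.1 kcal/mol. The free energy of activation is the free energy of the saddle point minus that of the chosen starting point, thermal and entropy terms included. The harmonic version is a barrier in free energy (harmonic, 1 atm) above the reactant at its lowest located minimum at ωB97M-V/def2-TZVP//B3LYP-D3(BJ)/def2-SVP in the gas phase that comes to 18.8 kcal/mol. Treating the low modes differently, the calculation has a barrier in free energy (low modes after Grimme, 1 atm) above the reactant at its lowest located minimum at ωB97M-V/def2-TZVP//B3LYP-D3(BJ)/def2-SVP in the gas phase that comes to 18.1 kcal/mol. For the other standard state, going from electronic energy to free energy (low modes after Grimme, 1 M) at B3LYP-D3(BJ)/def2-SVP in the gas phase moves the barrier, counted from the reactant at its lowest located minimum, by 0.0 kcal/mol, which counts as about the same.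

Last thing to keep straight is the starting point of the count. Counting from the other zero, I get a barrier in electronic energy above the minimum at the reactant end of the path at ωB97M-V/def2-TZVP//B3LYP-D3(BJ)/def2-SVP in the gas phase that comes to 16.4 kcal/mol.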